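The starting structure, `N/[N:7]=[C:8](N)/[CH:6]=[CH:4]\N`, is a chain of four reacting atoms. N7 carries an amino group and is doubly bonded to C8. C8 bears an amino group of its own and is joined to C6, and C6 is doubly bonded to C4, which holds a further amino group. N7 and C4 are thus the two ends of the chain, C8 and C6 its inner atoms.

Three computed ring-closure paths start from this chain. Path 2, `N/[N:7]=[C:8](N)/[CH:6]=[CH:4]\N>>N[N:7]1[C:8]2(N)[CH:6]1[CH:4]2N`, has two new bonds: C8-C4 forms and C6-N7 forms, while C6-C4 drops to a single bond and C8-N7 drops to a single bond. Its product `N[CH:4]1[CH:6]2[N:7](N)[C:8]12N` is a bicycle of two fused three-membered rings. Path 3 and path 1 share one list of bonds: C4-N7 forms, C8-N7 drops to a single bond, C6-C4 drops to a single bond, and C8-C6 rises to a double bond. The product is a four-membered ring with one nitrogen atom in it, drawn as `N[C:8]1=[CH:6][CH:4](N)[N:7]1N` for path 3 and, with the configuration at C4 specified, as `NC1=C[C@@H](N)N1N` for path 1. These two paths are one and the same reaction, which gives both enantiomers, and any gap between their numbers comes only from the shapes of the structures computed, not from the hand or stereo mark drawn.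

The forecaster reasoned that joining the two ends of a four-atom conjugated chain would be the natural thermal closure. It reasoned that the ends should twist in the same sense in the better mode of closure, and, mistakenly, that a product with a defined configuration at C4 should stem from that mode, when in fact this achiral chain would give both enantiomers by either mode. On that mistaken premise, path 1 was expected to have the smallest barrier, with path 3 expected somewhat above it through the opposite twist. The forecaster thought that these two should stay near each other, since they would share the same bond formation and the same ring. Path 2 was expected to need the chain folded across itself with all conjugation given up, and its barrier should then be the greatest of the three.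

For the energies, what follows is electronic energy at ωB97M-V/def2-TZVP on geometries from B3LYP-D3(BJ)/def2-SVP in the gas phase wherever nothing else is named, with each barrier counted from the minimum at the reactant end of the path. On the ranking, the blind forecast that the barriers would rise in the order path 1, path 3 and path 2 holds as far as the calculation tells them apart: in rising order of the barrier in electronic energy above the minimum at the reactant end of the path at ωB97M-V/def2-TZVP//B3LYP-D3(BJ)/def2-SVP in the gas phase: path 1, 50.8 kcal/mol, and path 3, 50.8 kcal/mol, about the same; path 2, 87.7 kcal/mol.

The geometries at the saddle points come next, and for the progress of the bonds the bond orders are of Wiberg's kind, in the IAO basis, at B3LYP-D3(BJ)/def2-SVP. On path 2 the reacting atoms form a ring of four atoms, and the optimised structure has 1.51 Å for C8-C4 and 2.19 Å for C6-N7 at the transition state of path 2. In terms of bond order, C8-C4 stands at 100% of its change in bond order, whereas C6-N7 stands at 33% of its change in bond order. Accordingly, at the transition state of path 2, C8-C4 is further along than C6-N7, and the transition state of path 2 is late. The product side of this closure is reached with a reaction energy of 65.1 kcal/mol in electronic energy between the minima at the two ends of the path at ωB97M-V/def2-TZVP//B3LYP-D3(BJ)/def2-SVP in the gas phase on path 2.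

Path 3 also passes through a ring of four reacting atoms, with a C4-N7 distance of 2.12 Å at the transition state of path 3; C4-N7 stands at 43% of its change in bond order, and the transition state of path 3 is central. Set against the bicyclic closure, the barrier in electronic energy above the minimum at the reactant end of the path at ωB97M-V/def2-TZVP//B3LYP-D3(BJ)/def2-SVP in the gas phase of path 3 lies 36.9 kcal/mol below that of path 2.

Path 1 shows a C4-N7 distance of 2.12 Å at the transition state of path 1, C4-N7 stands at 43% of its change in bond order, and the transition state of path 1 is central. The reaction energies of all three paths can be set side by side, in rising order of the reaction energy in electronic energy between the minima at the two ends of the path at ωB97M-V/def2-TZVP//B3LYP-D3(BJ)/def2-SVP in the gas phase: path 1, 29.6 kcal/mol, and path 3, 29.6 kcal/mol, about the same; path 2, 65.1 kcal/mol.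

What remains is the pair of paths that describe the same closure. Here the barrier in electronic energy above the minimum at the reactant end of the path at ωB97M-V/def2-TZVP//B3LYP-D3(BJ)/def2-SVP in the gas phase of path 3 and that of path 1 lie 0.0 kcal/mol apart, which counts as about the same. At the level of the geometries themselves, path 3 has a barrier on path 3 of 50.6 kcal/mol in electronic energy above the minimum at the reactant end of the path at B3LYP-D3(BJ)/def2-SVP in the gas phase. Path 1 has a barrier on path 1 of 50.6 kcal/mol in electronic energy above the minimum at the reactant end of the path at B3LYP-D3(BJ)/def2-SVP in the gas phase. As computed, path 3 and path 1 lie level, and since they are the same reaction there is no winner to name.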